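Let me read the drawing. The methoxymethyl member is this reaction: `CN(C)C(=O)[CH:2]=[N+:9]=[N-:6].COC[C:1]#[CH:4]>>COC[C:1]1=[CH:4][N:6]=[N:9][C@@H:2]1C(=O)N(C)C`. The dimethylamide group sits on C2, the carbon of the diazo unit. N9 is the middle nitrogen and N6 the end one. Across from them stands the alkyne, with C4 at its terminal end and C1 inside. C1 bears the group that varies. In this member it is methoxymethyl, as in `COC[C:1]#[CH:4]`. In the other member it is cyclopropyl, as in `C1CC1[C:1]#[CH:4]`. The diazo partner is `CN(C)C(=O)[CH:2]=[N+:9]=[N-:6]` in both. So the change sits right on an atom that gains a bond.

Two bonds form: C2-C1 and N6-C4. The triple bond C1-C4 drops to a double bond, and C2-N9 drops to a single bond. A ring of five atoms closes from C1, C4, N6, N9 and C2. I take that as fixed and ask what the group does.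

What would the structures alone suggest? The forecaster reasoned that the group on C1 would matter directly. The forecaster reasoned that a cyclopropyl ring would conjugate with the triple bond and donate electron density into it. It reasoned that this donation would push the alkyne orbitals the wrong way for a dipole with a carbonyl on its carbon end. The forecaster thought that this conjugation would be partly lost as C1 rehybridised. A methoxymethyl group should not conjugate with the triple bond. The forecaster expected its oxygen to pull inductively through the methylene and make C1 slightly more electrophilic. The forecaster expected the methoxymethyl alkyne to have the lower barrier, and it guessed the size of the gap.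

Unless the sentence names something else, read every energy as electronic energy at ωB97M-V/def2-TZVP on geometries from B3LYP-D3(BJ)/def2-SVP in the gas phase and every barrier as measured from the separated molecules. The blind forecast that the methoxymethyl member would have the lower barrier holds: the barrier in electronic energy above the separated molecules at ωB97M-V/def2-TZVP//B3LYP-D3(BJ)/def2-SVP in the gas phase for the methoxymethyl member, 18.3 kcal/mol, is lower than that for the cyclopropyl member, 20.5 kcal/mol. On the size of the gap, the blind forecast of 1.5 kcal/mol for the gap by which the methoxymethyl member would lie below the other, both barriers taken in electronic energy above the separated molecules at ωB97M-V/def2-TZVP//B3LYP-D3(BJ)/def2-SVP in the gas phase, came out 0.7 kcal/mol too small, which counts as a hit. From one member to the other, the barrier in electronic energy above the separated molecules at ωB97M-V/def2-TZVP//B3LYP-D3(BJ)/def2-SVP in the gas phase of the cyclopropyl member lies 2.2 kcal/mol above that of the methoxymethyl member.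

Now I look at the two transition states. Charges are IAO charges and bond orders are Wiberg bond orders in the IAO basis, at B3LYP-D3(BJ)/def2-SVP. I commit to the new bonds C2-C1 and N6-C4 and to their four atoms. Where does each member stand on the path? The transition state is early in both members. I go through the bonds and atoms one at a time. The two members are about the same in the mean share of their change in bond order that the two forming bonds have made, the charge on C2, the charge on N6, the charge on C1 and the synchronicity, all at the transition state.

That leaves C4, the terminal alkyne carbon next to C1. At this atom, the charge on C4 at the transition state of the cyclopropyl member, -0.27 e, is more negative than that at the transition state of the methoxymethyl member, -0.24 e.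

Where does each step end? Both products are drawn with the new ring and a double bond between C1 and C4. For the end of the path, the reaction energy in electronic energy between the separate, relaxed molecules of the two sides at ωB97M-V/def2-TZVP//B3LYP-D3(BJ)/def2-SVP in the gas phase for the cyclopropyl member, -50.5 kcal/mol, is higher than that for the methoxymethyl member, -53.1 kcal/mol.

One pair of barriers remains, and the barrier in electronic energy above the separated molecules at B3LYP-D3(BJ)/def2-SVP in the gas phase for the cyclopropyl member, 15.5 kcal/mol, is higher than that for the methoxymethyl member, 12.7 kcal/mol.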